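On seeing `[CH:4]#[C:1][C:9](=[CH2:8])C` next to `[H][H]`, the forecaster thought of an addition at the two far carbons of the enyne, with a ring of six reacting atoms. The drawn structures say which bonds are at stake. C8-Ha forms at the methylene carbon. C4-Hb forms at the alkyne carbon that carries a hydrogen. Ha-Hb breaks. The product is `[CH2:4]=[C:1]=[C:9](C)[CH3:8]`, in which C1 sits between two double bonds.

How high should the barrier be? The forecaster reasoned that the straight C9-C1-C4 unit keeps C4 and C8 wide apart, and that the short dihydrogen molecule could not bridge such a gap. It reasoned that the alkyne would have to bend and that Ha-Hb would have to stretch, and that both should cost energy. The forecaster thought of dihydrogen additions to dienes as a reference, and it expected the bending and a cumulated product to put this barrier above them.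

What should the saddle point look like? The forecaster expected Ha-Hb to be stretched only moderately. It expected the new bonds to carbon to be long still, C4-Hb among them, although it thought the orbital at C4 should be within reach once the alkyne bends. The forecaster judged the transition state to be early, because it expected a moderately stretched dihydrogen bond, distant carbon-hydrogen contacts and a release of energy.

The RGD1 data set reports no path followed from this saddle point at a DFT level; it assigned the saddle point to this reaction with a trained classifier. The saddle point and the energies are the set's: electronic energies at B3LYP-D3/TZVP in the gas phase, each side as the set optimised it, each molecule on its own. Ours, at B3LYP-D3(BJ)/def2-SVP on the set's geometries, are the bond orders (Wiberg, IAO basis) and the IAO charges.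

How long is the breaking bond at the saddle point? The optimised structure has Ha-Hb measuring 0.97 Å at the transition state. On this distance, the forecast of 0.95 Å for Ha-Hb came out 0.02 Å too short, which counts as a hit.

How close has the hydrogen come to the alkyne carbon? The geometry shows C4-Hb measuring 1.49 Å. The forecast of 1.65 Å for C4-Hb came out 0.16 Å too long. For the two new bonds side by side: C4-Hb at the transition state, 1.49 Å, is shorter than C8-Ha, 1.62 Å.

What do the bond orders say about these three bonds? The analysis finds a bond order of 0.50 for Ha-Hb at the transition state, and the bond order of C8-Ha at the transition state, 0.38, and that of C4-Hb, 0.41, are about the same. As shares of the whole change, C8-Ha has made 39% of its change in bond order at the transition state, and C4-Hb has made 44% of its change in bond order. For the bond between the hydrogens, Ha-Hb has made 50% of its change in bond order. The carbon chain takes part as well, with a bond order of 2.36 for C4-C1, a bond order of 1.40 for C9-C1 and a bond order of 1.44 for C8-C9. The evenness of all this is expressed by a synchronicity of 0.94 at the transition state.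

Where does that place the transition state between the two sides? The three forming and breaking bonds have made 44% of their change in bond order on average at the transition state. As to its position, the blind forecast that the transition state would be early does not hold: the transition state is central.

What are the energies? For the step as a whole the data set has a reaction energy of -38.1 kcal/mol. The way back to the enyne and dihydrogen meets a reverse barrier of 78.3 kcal/mol above the product. In the forward direction the calculation gives a 40.2 kcal/mol barrier above the separate reactants. Against this number, the blind forecast of 52.0 kcal/mol for the barrier came out 11.8 kcal/mol too high.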